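Looking at `FC(F)[CH2:5][OH:3].C[C:7](C)=[N:8]c1cccc(Cl)c1>>FC(F)[CH:5]=[O:3].C[CH:7](C)[NH:8]c1cccc(Cl)c1`, the forecaster thought this a hard step. As drawn, from left to right, this step is an uncatalysed transfer of two hydrogens from an alcohol to an imine. Partner A is `[OH:3][CH2:5]C(F)F`, which bears O3, C5, H5 and H3, and partner B is `C[C:7](C)=[N:8]c1cccc(Cl)c1`, which bears C7 and N8.

Let us read the drawing slowly, atom by atom, before anyone picks up a number. On the left of the arrow, C5 carries O3, H5 and the difluoromethyl group, and O3 carries H3. C7 carries two methyl groups and a double bond to N8, and N8 carries the chlorophenyl ring. On the right, the former H5 is bonded to C7 and the former H3 is bonded to N8. Two bonds form, H5-C7 and H3-N8, and two break, H5-C5 and O3-H3. C5-O3 rises to a double bond and C7-N8 drops to a single bond. Partner A ends as the aldehyde with its difluoromethyl group, and partner B ends as the secondary amine with its chlorophenyl ring.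

Now we sit in the forecaster's chair, with the structures and nothing else. What made the step hard, in the forecaster's view? The forecaster reasoned that the difluoromethyl group next to C5 would pull electron density away and leave C5 a poor hydride donor. It also expected the two fluorines to destabilise the aldehyde product. The two methyl groups on C7 should make that carbon a reluctant acceptor. The forecaster argued that the ring on N8 would lose its conjugation with the carbon-nitrogen double bond in the amine product. The forecaster concluded that neither partner would have help from a metal or an acid, and that the whole cost of breaking a strong carbon-hydrogen bond and an oxygen-hydrogen bond would fall on one cyclic transition state. The forecaster expected all of this to show in the barrier above the complex of the two partners. The forecaster reasoned that a step running uphill with a reluctant acceptor carbon would have a late transition state. The H5-C5 bond should be stretched beyond its normal length at that point, and the H5-C7 bond should already be short.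

We now leave that chair and open the calculation at the saddle point, which has a single imaginary frequency of 601i cm-1. Along the path the bonds change in one stage.

How high does that saddle point stand? Here the level is M06-2X/def2-TZVP//B3LYP-D3(BJ)/def2-SVP in the gas phase, energies are told in free energy (low modes after Grimme, 1 M) and a barrier is measured from the complex of the two partners, save where something else is named. Now we go through the levels one by one. Keeping the structures of the saddle point and of the minima on both sides as B3LYP-D3(BJ)/def2-SVP gave them, the barrier in free energy (low modes after Grimme, 1 M) above the complex of the two partners in the gas phase is 30.4 kcal/mol at B3LYP-D3(BJ)/def2-SVP, 34.4 kcal/mol at B3LYP/6-31G(d), 33.2 kcal/mol at B3LYP-D3(BJ)/def2-TZVP, 38.2 kcal/mol at M06-2X/6-311+G(d,p) and 38.2 kcal/mol at M06-2X/def2-TZVP. The blind forecast of 36.0 kcal/mol for the barrier in free energy (low modes after Grimme, 1 M) above the complex of the two partners at M06-2X/def2-TZVP//B3LYP-D3(BJ)/def2-SVP in the gas phase proved 2.2 kcal/mol too low.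

Across the step as a whole we have a reaction energy of 14.8 kcal/mol between the minima at the two ends of the path, in free energy (low modes after Grimme, 1 M) at M06-2X/def2-TZVP//B3LYP-D3(BJ)/def2-SVP in the gas phase.

Let us turn to the geometry, taking the bond that H5 is making to carbon. The calculation has H5-C7 measuring 1.12 Å at the product end of the path and H5-C7 measuring 1.51 Å at the transition state. The forecast of 1.28 Å for H5-C7 proved 0.23 Å too short.

On to the bond that H5 is leaving. The optimised structures have H5-C5 measuring 1.11 Å at the reactant end of the path and H5-C5 measuring 1.26 Å at the transition state. The forecast of 1.42 Å for H5-C5 proved 0.16 Å too long.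

The other hydrogen has its own pair of bonds. H3 starts with O3-H3 measuring 0.99 Å at the reactant end of the path. The saddle point has O3-H3 measuring 1.56 Å at the transition state and H3-N8 measuring 1.08 Å. The path ends with H3-N8 measuring 1.02 Å at the product end of the path.

What does reaching this geometry cost? The electronic distortion energy of partner A at B3LYP-D3(BJ)/def2-SVP in the gas phase, 88.3 kcal/mol, is larger than that of partner B, 11.0 kcal/mol. Against that cost stands an electronic interaction energy of -82.8 kcal/mol between the two distorted partners at the transition state at B3LYP-D3(BJ)/def2-SVP in the gas phase.

We can also write the frontier orbitals on the board. Partner A brings the HOMO of partner A at -7.9 eV at B3LYP-D3(BJ)/def2-SVP and the LUMO of partner A at 1.4 eV at B3LYP-D3(BJ)/def2-SVP. Partner B brings the HOMO of partner B at -6.1 eV at B3LYP-D3(BJ)/def2-SVP and the LUMO of partner B at -0.8 eV at B3LYP-D3(BJ)/def2-SVP. Pairing them across, the gap from the HOMO of partner A to the LUMO of partner B at B3LYP-D3(BJ)/def2-SVP, 7.1 eV, is smaller than the gap from the HOMO of partner B to the LUMO of partner A at B3LYP-D3(BJ)/def2-SVP, 7.5 eV.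

Now the motion that carries the system over the saddle point. Of the stretching of the four forming and breaking bonds in the imaginary mode, H5-C7 makes up 42%. For the bond to oxygen, of the stretching of the four forming and breaking bonds in the imaginary mode, O3-H3 makes up 32%.

Next we need a scale for the bonds, and bond orders are Wiberg bond orders in the IAO basis and charges are IAO charges, at B3LYP-D3(BJ)/def2-SVP. The charges come in pairs. C5 has a charge of -0.05 e on C5 at the reactant end of the path and a charge of 0.06 e on C5 at the transition state. H5 itself has a charge of 0.11 e on H5 at the reactant end of the path and a charge of 0.07 e on H5 at the transition state.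

Then the bond orders, hydrogen by hydrogen. Around H5 the saddle point has H5-C7 with a bond order of 0.31 and H5-C5 with a bond order of 0.58. Around H3 we find H3-N8 with a bond order of 0.71 and O3-H3 with a bond order of 0.18. Between the heavy atoms we find C5-O3 with a bond order of 1.33 and C7-N8 with a bond order of 1.32.

How far has each bond come? H5-C7 stands at 34% of its change in bond order, and H5-C5 stands at 37% of its change in bond order. O3-H3 stands at 78% of its change in bond order, and H3-N8 stands at 76% of its change in bond order. Along the path O3-H3 and H3-N8 change together. On average the four forming and breaking bonds stand at 56% of their change in bond order at the transition state. The blind forecast that the transition state would be late does not hold: this is a central transition state.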